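In `[BH3-:6][NH3+:2].CC(=O)OC[C:5](C(F)(F)F)=[O:8]>>[BH2:6][NH2:2].CC(=O)OC[C@H:5](C(F)(F)F)[OH:8]` two bonds have to be made, H2-O8 and H6-C5, and two have to be broken, H2-N2 and B6-H6. H2 moves from nitrogen N2 to oxygen O8, and H6 moves from boron B6 to carbon C5 of the ketone. The second reaction, `[BH3-:6][NH3+:2].COc1cccc([C:5](C(F)(F)F)=[O:8])c1>>[BH2:6][NH2:2].COc1cccc([C@@H:5](C(F)(F)F)[OH:8])c1`, makes and breaks the very same four bonds. One thing differs, the group on C5: acetoxymethyl in `CC(=O)OC[C:5](=[O:8])C(F)(F)F`, 3-methoxyphenyl in `COc1cccc([C:5](=[O:8])C(F)(F)F)c1`. The trifluoromethyl group stays on C5 in both. The changed group sits directly on C5, an atom that forms a new bond, H6-C5.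

How high is the barrier in each case? Does the change show up at H6-C5, at the neighbouring H2-O8, or at the two bonds that break? For the energies, the level is ωB97M-V/def2-TZVP//B3LYP-D3(BJ)/def2-SVP in the gas phase and the energies are given in electronic energy, unless something else is named; a barrier is counted from the separated molecules. In the calculation, going from the 3-methoxyphenyl member to the acetoxymethyl member lowers the barrier in electronic energy above the separated molecules at ωB97M-V/def2-TZVP//B3LYP-D3(BJ)/def2-SVP in the gas phase by 6.0 kcal/mol, from 2.9 kcal/mol to -3.1 kcal/mol.

The group stands on C5. The bond to ask about next is H6-C5. How long is it at the transition state? H6-C5 at the transition state of the 3-methoxyphenyl member, 1.42 Å, is longer than that bond at the transition state of the acetoxymethyl member, 1.36 Å. Then the other forming bond, H2-O8, on the oxygen attached to C5: how long is that one? H2-O8 at the transition state of the acetoxymethyl member, 1.49 Å, is longer than that bond at the transition state of the 3-methoxyphenyl member, 1.43 Å.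

Bond orders are Wiberg bond orders in the IAO basis, at B3LYP-D3(BJ)/def2-SVP. With that said, what of the two breaking bonds, H2-N2 and B6-H6, and of how far each of the four bonds has come? The two members are about the same in the H2-N2 distance, the B6-H6 distance, the share of its change in bond order that H2-O8 has made, the share of its change in bond order that H6-C5 has made, the share of its change in bond order that H2-N2 has made and the share of its change in bond order that B6-H6 has made, all at the transition state.

Which bonds have come further inside each member? Start with the acetoxymethyl member: at the transition state of the acetoxymethyl member, H6-C5 is further along than H2-N2, and at the transition state of the acetoxymethyl member, H2-N2 is less advanced than B6-H6. Now the 3-methoxyphenyl member: H6-C5 is further along than H2-N2 at the transition state of the 3-methoxyphenyl member, and B6-H6 is further along than H2-N2 at the transition state of the 3-methoxyphenyl member. And the place of the transition state on the path? The transition state is early in both members.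

The step ends in `CC(=O)OC[C@@H](O)C(F)(F)F` on one side and `COc1cccc([C@H](O)C(F)(F)F)c1` on the other, each beside `BN`. The reaction energy in electronic energy between the separate, relaxed molecules of the two sides at ωB97M-V/def2-TZVP//B3LYP-D3(BJ)/def2-SVP in the gas phase for the 3-methoxyphenyl member, -26.6 kcal/mol, is higher than that for the acetoxymethyl member, -33.6 kcal/mol.

And the H2-O8 distance at the transition state: does it go along with the barrier in this pair?

In this pair the lower barrier in electronic energy above the separated molecules at ωB97M-V/def2-TZVP//B3LYP-D3(BJ)/def2-SVP in the gas phase goes with the longer H2-O8 distance at the transition state.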